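`[H]/[N:4]=[CH:8]\C(=C)[C:3](C)([OH:1])[CH:5]=C>>C=C([CH:8]([NH2:4])[CH:5]=C)[C:3](C)=[O:1]`

Of the bonds that form or break, is it the new bond between the imine carbon and the inner carbon of the vinyl group that has come furthest at the transition state?

As drawn, the reactant `[H]/[N:4]=[CH:8]\C(=C)[C:3](C)([OH:1])[CH:5]=C` is a tertiary alcohol with a methyl group, a vinyl group and an alkenyl group that bears an imine; the product `C=C([CH:8]([NH2:4])[CH:5]=C)[C:3](C)=[O:1]` is a methyl ketone with a primary amine. C8-C5 and N4-H1 form, C3-C5 and O1-H1 break, and the reacting atoms form a ring of six at the transition state.

Reactant end of the path, transition state, product end: in that order, the Wiberg orders (IAO basis, at B3LYP-D3(BJ)/def2-SVP) of the bonds that change: C8-C5 0.01, 0.59, 1.00; N4-H1 0.00, 0.19, 0.90; C3-C5 0.98, 0.46, 0.00; O1-H1 0.86, 0.67, 0.02; C3-O1 0.94, 1.20, 1.82; C8-N4 1.94, 1.36, 1.02.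

C8-C5 joins the imine carbon to the vinyl carbon that leaves the carbinol centre, and N4-H1 puts the hydroxyl hydrogen on the imine nitrogen. In the calculation, of the bonds that form or break, C8-C5, which forms, has come furthest at the transition state, 59% of its change in bond order, and N4-H1, which forms, least, 21%.

The IAO charges on the named atoms, at B3LYP-D3(BJ)/def2-SVP, in e, again at the reactant end of the path, the transition state and the product end: C5 -0.14, -0.19, -0.13; C3 0.22, 0.32, 0.37; O1 -0.53, -0.45, -0.40; H1 0.34, 0.31, 0.25; N4 -0.41, -0.59, -0.55; C8 0.03, 0.05, 0.01.

N4 is the imine nitrogen, doubly bonded to C8 in the reactant drawing and an amine nitrogen in the product drawing. The computed charges show that among the named atoms N4 has become more negative by 0.18 e on the way to the transition state, more than any other.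

C3 is the carbinol carbon, which bears the methyl group and the hydroxyl oxygen O1 and is the carbonyl carbon of the product. By the same charges, on the way to the transition state C3 has become more positive by 0.10 e: the largest such shift among the named atoms.

Signs left aside, there is more charge on the named atoms at the transition state than at the reactant end of the path or at the product end.

The Wiberg orders of an atom's own changing bonds, summed at the reactant end of the path, then at the transition state, then at the product end: N4 (N4-H1 and C8-N4): 1.94, 1.55, 1.92, with its lowest value at the transition state; C3 (C3-C5 and C3-O1): 1.92, 1.66, 1.82, with its lowest value at the transition state.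

For the vinyl group's passage from C3 to C8 with the hydrogen H1 going from oxygen to nitrogen, the calculation gives a 79.7 kcal/mol barrier in electronic energy above the minimum at the reactant end of the path at ωB97M-V/def2-TZVP//B3LYP-D3(BJ)/def2-SVP in the gas phase.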